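The methyl member: `C[C:4]#[N+:7][S-:5].C[C:9](C)=[CH:8]c1ccco1>>C[C:4]1=[N:7][S:5][C@@H:8](c2ccco2)[C:9]1(C)C`

The hydrogen member: `[CH:4]#[N+:7][S-:5].C[C:9](C)=[CH:8]c1ccco1>>C[C:9]1(C)[CH:4]=[N:7][S:5][C@H:8]1c1ccco1`

Taken from left to right as drawn, the one reaction is a 1,3-dipolar cycloaddition of a nitrile sulfide to an alkene and so is the other.

The alkene partner is the same molecule in the methyl member and the hydrogen member: C9 carries two methyl groups, C8 carries one hydrogen and a furan ring, joined through the ring carbon next to oxygen, and C8 and C9 are doubly bonded. The other molecule on each left-hand side is the nitrile sulfide, the chain C4, N7, S5, with a triple bond between C4 and N7, a formal plus charge on N7 and a formal minus charge on S5. Each right-hand side is one neutral molecule with a new five-membered ring that holds one nitrogen and one sulfur. Going round that ring: C4, N7, S5, C8, C9. Two bonds form, the same two in both members: C4-C9 and S5-C8. C9-C8 drops to a single bond, C4-N7 is drawn double on the right-hand side, and the formal charges on N7 and S5 are gone. The changed group is the one on C4: a methyl group in the methyl member, a hydrogen in the hydrogen member. It sits directly on an atom whose bonds change, on both sides: on the left-hand side on the carbon of the nitrile sulfide, on the right-hand side on the ring carbon bound to N7 and C9.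

Gas phase and electronic energy are common to the four reaction energies; either member's reaction energy is a difference between the separate, relaxed molecules of the two sides: right-hand side less left-hand side; two reaction energies within 1.0 kcal/mol of each other are too close to call; otherwise the more negative one is named as the lower; the structures of reactants and products were optimised once, at B3LYP-D3(BJ)/def2-SVP, and both levels use them. The methyl member's reaction energy at M06-2X/def2-TZVP amounts to -40.3 kcal/mol, the hydrogen member's to -43.9 kcal/mol; the difference comes to 3.6 kcal/mol, and the lower value belongs to the hydrogen member. The reaction energies at ωB97M-V/def2-TZVP are -47.3 kcal/mol (the methyl member) and -50.1 kcal/mol (the hydrogen member): the hydrogen member is lower in reaction energy by 2.8 kcal/mol. On paper, the hydrogen member's reaction forwards and the methyl member's backwards add up to an exchange, whose energy is the hydrogen member's reaction energy less the methyl member's. The step from M06-2X/def2-TZVP to ωB97M-V/def2-TZVP changes the reaction energy of the methyl member by -7.0 kcal/mol and that of the hydrogen member by -6.2 kcal/mol; the difference between the two changes by 0.8 kcal/mol, from -3.6 kcal/mol to -2.8 kcal/mol. In this class, where 1,131 pairs of 621 reactions are counted, the median shift of a reaction energy is 6.0 kcal/mol in size, the median change of a difference 0.4 kcal/mol; eight in ten differences change by 0.8 kcal/mol or less; a lower member can be named at M06-2X/def2-TZVP in 890 pairs: at ωB97M-V/def2-TZVP the same member is lower in 823, the other in none, and the call is too close in 67; that count includes this pair. For a pair of the class that was not counted, no correction is applied: the difference at M06-2X/def2-TZVP is taken over at ωB97M-V/def2-TZVP, and eight times out of ten that misses by 0.8 kcal/mol or less; the ranking is kept in 823 of 890 ranked pairs; for a single reaction energy the median shift is 6.0 kcal/mol, two times the difference's 0.4 kcal/mol or more; whether either level is right in itself, these counts do not say. Carried over unchanged, this pair's difference would be off by 0.8 kcal/mol, within the 0.8 kcal/mol allowed; the hydrogen member stays the lower member, at M06-2X/def2-TZVP and at ωB97M-V/def2-TZVP.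

How often such an estimate holds was counted on some computed cases of the class; for further cases it may hold less often.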